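`COC(=O)[C@H:6]1[CH2:8][C:9](=O)[O:3]1`

The bonds that have to change are C8-C9, C6-O3, C8-C6 and O3-C9, and all four stand in the labelled reaction `COC(=O)[C@H:6]1[CH2:8][C:9](=O)[O:3]1>>COC(=O)[CH:6]=[CH2:8].O=[C:9]=[O:3]`. As drawn, from left to right, this step is a loss of carbon dioxide from a beta-lactone ([2+2] cycloreversion to an alkene). The reactant, `COC(=O)[C@H:6]1[CH2:8][C:9](=O)[O:3]1`, holds a ring of four atoms: C6 is joined to C8, C8 to C9, C9 to O3, and O3 back to C6. C9 is the carbonyl carbon of the lactone; besides its ring bonds to C8 and O3 it carries a doubly bonded oxygen that bears no label and stays on C9 through the step. C8 is a methylene carbon with two hydrogens and no other substituent. C6 is the stereocentre of the ring and bears one hydrogen and the methyl ester group, whose carbonyl carbon is attached directly to C6. O3 is the ring oxygen and carries no substituent. The ester group stands outside the list of changing bonds and passes unchanged from the reactant to the alkene. In this step C8-C9 breaks, the link between the methylene carbon and the carbonyl carbon of the ring. C6-O3 breaks as well, the link between the ester-bearing carbon and the ring oxygen. No new pair of atoms becomes bonded as drawn. The other two ring bonds stay and change their order: C8-C6 rises to a double bond, and O3-C9 rises to a double bond. One molecule goes in and two come out. C6 and C8 leave as the double bond of `COC(=O)[CH:6]=[CH2:8]`, where C8 is a methylene end and C6 bears one hydrogen and the ester group. C6 is a stereocentre in the reactant and a doubly bonded carbon in the product. C9 and O3, with the unlabelled oxygen, leave as carbon dioxide, `O=[C:9]=[O:3]`. In the transition state of this step the ester carbonyl group is s-cis to the forming C8-C6 double bond. Counted from the minimum at the reactant end of the path, the energies are electronic, at B3LYP-D3(BJ)/def2-SVP in the gas phase; how far a bond has come is measured by the share made of its change in Wiberg bond order from end to end of the path. This step's barrier is 38.7 kcal/mol and its reaction energy -19.3 kcal/mol. At the saddle point C8-C9 measures 1.81 Å (bond order 0.53) and C6-O3 measures 2.10 Å (bond order 0.23). On the mean the two breaking bonds have come 59% of their way at the saddle point; the 142 steps of its class computed alike show a median of 59%, eight of ten between 57% and 60%: this step lies at that median. Up to a reaction energy of -14.7 kcal/mol, their median, these steps make up the more downhill half, with saddle points at a median of 59%; the other half at 59%: within a point of each other: in this class the two halves do not part; this step is of the more downhill half. Three classes, computed alike and ordered by their median reaction energies, each with that median and, behind it, the median of how far the bonds have come at its saddle points: 410 steps of the kind a 1,3-dipolar cycloaddition of a nitrile sulfide to an alkene: -33.6 kcal/mol, 27%; this step's own class, 142 steps: -14.7 kcal/mol, 59%; 158 steps of the kind a loss of carbon monoxide from a furan-2,3-dione to an alpha-oxoketene: +18.8 kcal/mol, 69%. In 0 of every 100 steps of this step's class the bond that stands in C8-C9's place is further along at the saddle point than the one in C6-O3's, in 98 the other way round; in 2 the two are level or no call can be made; in this step C6-O3 is the further along. Within 2 points of the median of this step's class: there lie eight of ten or more of its steps, and so much a next step of the class has to allow for. At the more reliable ωB97M-V/def2-TZVP the median reaction energy for the 1,3-dipolar cycloaddition of a nitrile sulfide to an alkene would be about -44 kcal/mol in place of -33.6 kcal/mol.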